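`C[N-:4][N+:9]#[C:7]C1CC1.FC(F)(F)[N:8]=[CH2:2]`

One change separates the two reactions: the group on C7 is cyclopropyl in one and 3-(trifluoromethyl)phenyl in the other. The cyclopropyl member as drawn: `C[N-:4][N+:9]#[C:7]C1CC1.FC(F)(F)[N:8]=[CH2:2]>>C[N:4]1[N:9]=[C:7](C2CC2)[N:8](C(F)(F)F)[CH2:2]1`. The other member: `C[N-:4][N+:9]#[C:7]c1cccc(C(F)(F)F)c1.FC(F)(F)[N:8]=[CH2:2]>>C[N:4]1[N:9]=[C:7](c2cccc(C(F)(F)F)c2)[N:8](C(F)(F)F)[CH2:2]1`. Everything else is identical, the methyl group on N4 and the trifluoromethyl group on N8 included. Reading the labels, C7-N8 forms and N4-C2 forms, and the chain N4, N9, C7 closes with N8 and C2 into a five-membered ring. The varied group stands right on C7, one of the two atoms of the chain that pick up a new bond. N4, the other one, lies two bonds from C7, through N9. Questions for later me: how high is the barrier with each group on C7? What happens at the transition state around the atom carrying the change, and what happens at the distant end, N4?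

The barrier now. The setting, unless another is named: electronic energy, ωB97M-V/def2-TZVP//B3LYP-D3(BJ)/def2-SVP, the gas phase, with a barrier measured from the complex of the two partners. In the calculation, going from the cyclopropyl member to the 3-(trifluoromethyl)phenyl member raises the barrier in electronic energy above the complex of the two partners at ωB97M-V/def2-TZVP//B3LYP-D3(BJ)/def2-SVP in the gas phase by 1.1 kcal/mol, from 2.3 kcal/mol to 3.4 kcal/mol.

Next the transition states, one question at a time. By bond order is meant the Wiberg bond order in the IAO basis, by charge the IAO charge, at B3LYP-D3(BJ)/def2-SVP. How far have C7-N8 and N4-C2 come? The two forming bonds have made 17% of their change in bond order on average at the transition state of the cyclopropyl member, and the two forming bonds have made 22% of their change in bond order on average at the transition state of the 3-(trifluoromethyl)phenyl member. Position on the path: the transition state is early in both members. How evenly do the two new bonds change? The synchronicity at the transition state of the cyclopropyl member, 0.67, is smaller than that at the transition state of the 3-(trifluoromethyl)phenyl member, 0.73.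

Charges next, starting around the group. The two members are about the same in the charge on C7, the charge on N8 and the charge on C2, all at the transition state. Then the distant end: the charge on N4 at the transition state of the 3-(trifluoromethyl)phenyl member, -0.21 e, is more positive than that at the transition state of the cyclopropyl member, -0.24 e.

Where does the step end? Both members finish in the ring, `CN1CN(C(F)(F)F)C(C2CC2)=N1` and `CN1CN(C(F)(F)F)C(c2cccc(C(F)(F)F)c2)=N1`. The reaction energy in electronic energy between the minima at the two ends of the path at ωB97M-V/def2-TZVP//B3LYP-D3(BJ)/def2-SVP in the gas phase for the 3-(trifluoromethyl)phenyl member, -58.7 kcal/mol, is higher than that for the cyclopropyl member, -61.5 kcal/mol.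

How do the barriers look at the level used for the geometries? Next comes a 1.6 kcal/mol barrier in electronic energy above the complex of the two partners at B3LYP-D3(BJ)/def2-SVP in the gas phase for the cyclopropyl member. Beside it stands a 3.2 kcal/mol barrier in electronic energy above the complex of the two partners at B3LYP-D3(BJ)/def2-SVP in the gas phase for the 3-(trifluoromethyl)phenyl member.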